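Every bond stays in place through this step, and start and end share one drawing: `[n:3]1([C:5](=[O:1])O)[c:10]([cH:8]c([n:9]1)-c1ccccc1)-[c:4]1[c:2]([Cl:7])nc2c([cH:11]1)cccc2`. The moving part is C10-C4, the single bond joining a pyrazole ring to a quinoline. The motion is the passage of two joined aromatic rings through one plane. The pyrazole is a five-membered ring with N3 and N9 bonded to each other, and a phenyl group sits on the carbon beside N9, pointing away from the axis. The quinoline is a six-membered ring with one nitrogen, fused to a benzene ring on the side away from C4. On N3 sits a carboxylic acid group, with C5 carrying O1 as its carbonyl oxygen and a hydroxyl beside it. The neural network potential OrbMol v2 provided the energies and geometries. Start with the atoms flanking the bond, the ones that have to get past each other. Next to the axis, C2 bears a chlorine, C11 bears a hydrogen, N3 bears an acyl carbon and C8 bears a hydrogen. That leaves a handful of questions for my notes. Which way round do the two rings meet at the top? How far out of line are they at each stage? Which atoms come nearest on each edge? Does anything else move along with the rings? And what does the whole turn cost in energy? Now the three points in turn. At the top N3 faces C11 and C8 faces C2. At the outset the angle between the two ring planes is about 70°, at the top 10°, at the finish about 70°. The torsion angle N3-C10-C4-C2 is 165° at the top. C10-C4 passes from 1.47 Å through 1.48 Å at the top to 1.47 Å, and the angle C10-C4-C11 is 121° at the outset, 122° at the top and 121° at the finish. On the edge where N3 faces C11, the closest contact at the top is O1···H11 at 2.00 Å. Where C8 passes C2, the nearest approach is H8···Cl7 at 2.39 Å. The potential mimics ωB97M-V/def2-TZVPD. The group joined through C5-N3 turns as well. Gas-phase electronic energy is meant, counted from the starting form. Getting from the start to the top takes a climb of 12.9 kcal/mol to the saddle point. The path started from a single starting conformer. The end lies at 0.0 kcal/mol against the start, which counts as level. A second flat form, N3 beside C2, was left out.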